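The question is how high the endo and exo barriers are for the addition of a three-atom dipole to an alkene bearing an acetal group, and whether the calculation can tell the two paths apart.

Start with what stands on the reacting atoms. The dipole `[CH2:5]=[NH+:9][CH2-:4]` has N9 at its centre, carrying one hydrogen and the formal positive charge. On either side of N9 sits a methylene end: C4 bears the formal negative charge and C5 is doubly bonded to N9. Neither end carries a substituent. The alkene `C[C:1](C)=[CH:3]C1OCCO1` has two methyl groups on C1. Its other carbon, C3, carries one hydrogen and a five-membered acetal ring, joined through the ring carbon that stands between the two oxygens. Those oxygens are therefore two bonds away from C3.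

The reaction as drawn is `[CH2:5]=[NH+:9][CH2-:4].C[C:1](C)=[CH:3]C1OCCO1>>C[C:1]1(C)[CH2:5][NH:9][CH2:4][C@@H:3]1C1OCCO1`. C5-C1 forms and C4-C3 forms: C5 meets the carbon with the two methyl groups, and C4 meets the carbon with the acetal ring. C1-C3 drops to a single bond, and C5-N9 drops to a single bond. The product `C[C:1]1(C)[CH2:5][NH:9][CH2:4][C@@H:3]1C1OCCO1` carries a five-membered ring with one nitrogen and four carbons. Around that ring run C1, C5, N9, C4 and C3, with the methyl groups still on C1 and the acetal ring still on C3. N9 ends up neutral, bonded to C4, C5 and one hydrogen.

Where is the fork? Both paths make these two bonds and arrive at the same product. They differ by name: one path is endo, the other exo. At either transition state the reacting atoms form a ring of five atoms.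

What would one expect from the structures? The forecaster reasoned that only the acetal group on C3 could tell endo from exo. It thought that the bare methylene ends of the dipole would make any penalty for the endo approach small. The forecaster pictured the endo approach bringing an acetal oxygen within reach of the hydrogen on the positively charged N9. It argued that this contact would outweigh the penalty. The forecaster expected that the endo path would have the lower barrier.

Energies are given in electronic energy at ωB97M-V/def2-TZVP//B3LYP-D3(BJ)/def2-SVP in the gas phase and a barrier is counted from the separated molecules, unless something else is named. The blind forecast that the endo path would have the lower barrier does not hold: the barrier in electronic energy above the separated molecules at ωB97M-V/def2-TZVP//B3LYP-D3(BJ)/def2-SVP in the gas phase on the exo path, 0.6 kcal/mol, and that on the endo path, 0.2 kcal/mol, are about the same.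

Taken as a gap, the barrier in electronic energy above the separated molecules at ωB97M-V/def2-TZVP//B3LYP-D3(BJ)/def2-SVP in the gas phase of the endo path and that of the exo path lie 0.4 kcal/mol apart, which counts as about the same. On that gap, the endo path and the exo path lie too close to name a winner.

Both paths end in the same molecule. The reaction energy in electronic energy between the separate, relaxed molecules of the two sides at ωB97M-V/def2-TZVP//B3LYP-D3(BJ)/def2-SVP in the gas phase on the exo path, -73.3 kcal/mol, and that on the endo path, -73.3 kcal/mol, are about the same.

Next come the two transition states. Bond orders are Wiberg bond orders in the IAO basis, at B3LYP-D3(BJ)/def2-SVP. How far along is each path, and how do the two new bonds stand against each other? The transition state is early in both paths. Bond by bond, C5-C1 and C4-C3 are about equally far along at the exo transition state. At the endo transition state, C5-C1 and C4-C3 are about equally far along. Side by side, the two paths are about the same in the mean share of their change in bond order that the two forming bonds have made, the share of its change in bond order that C5-C1 has made, the share of its change in bond order that C4-C3 has made and the synchronicity, all at the transition state.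

A second pair of barriers comes from the level of the geometries themselves. The exo path shows a barrier of -3.1 kcal/mol in electronic energy above the separated molecules at B3LYP-D3(BJ)/def2-SVP in the gas phase on the exo path. The endo path shows a barrier of -4.1 kcal/mol in electronic energy above the separated molecules at B3LYP-D3(BJ)/def2-SVP in the gas phase on the endo path.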